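How far have the two new bonds come when this step reaches its saddle point? The step as drawn is `Brc1ccc([C:1]#[N+:3][CH2-:7])cc1.N#CC[N:2]=[CH2:9]>>N#CC[N:2]1[CH2:7][N:3]=[C:1](c2ccc(Br)cc2)[CH2:9]1`. As drawn, from left to right, this step is a 1,3-dipolar cycloaddition of a nitrile ylide to an imine. Partner A is `[CH2-:7][N+:3]#[C:1]c1ccc(Br)cc1`, which bears C1, N3 and C7, and partner B is `[CH2:9]=[N:2]CC#N`, which bears N2 and C9. In partner A, C1 carries the para-bromophenyl ring, and C7 is a methylene end with a formal negative charge, attached to N3, which has a formal positive charge. In partner B, N2 carries the cyanomethyl group, and C9 is the methylene end of the double bond to N2. Each new bond joins an end of partner A to an end of partner B: C1-C9 forms and C7-N2 forms. C9-N2 drops to a single bond and C1-N3 drops from a triple to a double bond, while C7-N3 is drawn as a single bond on both sides. The product holds a five-membered ring, with the cyanomethyl group and the bromophenyl ring as its substituents.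

Several questions are open. Where between the two ends of the path does the saddle point lie? Which partner gives electrons as the ends meet? How high is the climb, and where does the step end?

The optimised saddle point, with a single imaginary frequency of 231i cm-1, has lengths of 2.23 Å for C1-C9 and 2.56 Å for C7-N2 at the transition state. At the other end of the path stand C1-C9 measuring 1.52 Å at the product end of the path and C7-N2 measuring 1.47 Å. By bond order is meant the Wiberg bond order in the IAO basis, by charge the IAO charge, at B3LYP-D3(BJ)/def2-SVP. For the forming bonds, the bond order of C7-N2 at the transition state, 0.18, is smaller than that of C1-C9, 0.32. C1-C9 stands at 30% of its change in bond order at the transition state, and C7-N2 stands at 18% of its change in bond order. The two forming bonds have made 24% of their change in bond order on average, and the saddle point is early. Of the bonds present in the partners, the saddle point has a C9-N2 bond order of 1.66 at the transition state and a C7-N3 bond order of 1.54. What motion carries the system across? C1-C9 makes up 40% of the stretching of the two forming bonds in the imaginary mode, and C7-N2 makes up 60% of the stretching of the two forming bonds in the imaginary mode.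

Now the electrons. Of the two pairings of frontier orbitals, the gap from the HOMO of partner A to the LUMO of partner B at B3LYP-D3(BJ)/def2-SVP, 4.7 eV, is smaller than the gap from the HOMO of partner B to the LUMO of partner A at B3LYP-D3(BJ)/def2-SVP, 5.9 eV. The methylene end of partner A has -0.29 e on C7 at the reactant end of the path, set against -0.19 e on C7 at the transition state. Its other reacting end has -0.08 e on C1 at the reactant end of the path, set against 0.04 e on C1 at the transition state. On partner B, the nitrogen has -0.26 e on N2 at the reactant end of the path, set against -0.34 e on N2 at the transition state, and the methylene end has -0.09 e on C9 at the reactant end of the path, set against -0.13 e on C9 at the transition state.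

How high is the climb to this point? Unless something else is named, barriers are counted from the separated molecules and given in free energy (low modes after Grimme, 1 atm), in the gas phase, at B3LYP-D3(BJ)/def2-TZVP//B3LYP-D3(BJ)/def2-SVP. The calculation gives a barrier of 15.0 kcal/mol in free energy (low modes after Grimme, 1 atm) above the separated molecules at B3LYP-D3(BJ)/def2-TZVP//B3LYP-D3(BJ)/def2-SVP in the gas phase. Past the saddle point comes the closed ring, with a reaction energy that comes to -40.3 kcal/mol in free energy (low modes after Grimme, 1 atm) between the separate, relaxed molecules of the two sides at B3LYP-D3(BJ)/def2-TZVP//B3LYP-D3(BJ)/def2-SVP in the gas phase. For steps of this kind the more reliable ωB97M-V/def2-TZVP puts the reaction energy about 11 kcal/mol lower than B3LYP-D3(BJ)/def2-TZVP does, which would make it about -51 kcal/mol in free energy for this step.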